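`C[N+:1](C)(C)[N-:5][C:3](=[O:6])[CH2:4]c1ccoc1`

A: Take the left side of the reaction. N5 carries the negative charge and has two neighbours: N1, the positive nitrogen with its three methyl groups, and C3, the carbonyl carbon that holds O6. The other neighbour of C3 is C4, a methylene carbon, and C4 bears a furan ring, five ring atoms with one oxygen among them.

B: Write it out in full, with the labels.

A: Here it is: `C[N+:1](C)(C)[N-:5][C:3](=[O:6])[CH2:4]c1ccoc1>>C[N:1](C)C.c1cc([CH2:4][N:5]=[C:3]=[O:6])co1`. As drawn, from left to right, this step is a Curtius-type rearrangement of an N-acyl aminimide, the carbon group passing from the acyl carbon to nitrogen as the tertiary amine leaves.

B: What do the two sides demand, bond by bond?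

A: On the right, N1 stands alone with its three methyl groups, and C4 sits on N5. So C4-N5 forms, while C4-C3 and N5-N1 break. C3 has N5 and O6 as its two neighbours there, and C3-N5 rises to a double bond. The furan ring stays on C4 on both sides as drawn.

B: Three bonds, then, each touching C4 or N5. Which terms do we count in?

A: Here the level is B3LYP-D3(BJ)/def2-SVP in the gas phase, energies are told in electronic energy and a barrier is measured from the minimum at the reactant end of the path, save where something else is named. Bond orders are Wiberg bond orders in the IAO basis. The path runs in one stage.

B: Look at C4 and N5, and at C3 and N1 beside them. Where do these atoms stand at a point on the climb?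

A: 24% into the stretch of the path in which the bonds change, the electronic energy at B3LYP-D3(BJ)/def2-SVP in the gas phase stands at 23.0 kcal/mol above the minimum at the reactant end of the path; C4-N5 is 2.23 Å long (bond order 0.09), C4-C3 is 1.64 Å long (0.77), N5-N1 is 1.94 Å long (0.59).

B: Where does the transition state lie?

A: 44% of the stretch of the path in which the bonds change lies before the transition state. At the transition state the three forming and breaking bonds stand, on average, at 51% of their change in bond order; under 40% counts as early and over 60% as late, so it is central; the per cent of the stretch measures something else, the place on the way.

B: At that saddle point, how does N5-N1 stand against C4-N5 and C4-C3?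

A: N5-N1 is further along than C4-N5 at the transition state, and at the transition state, C4-C3 is less advanced than N5-N1.

B: How high does the climb reach?

A: The calculation puts it at a barrier of 30.7 kcal/mol at B3LYP-D3(BJ)/def2-SVP in the gas phase, in electronic energy, above the minimum at the reactant end of the path. Beside it stands a barrier of 36.4 kcal/mol at ωB97M-V/def2-TZVP//B3LYP-D3(BJ)/def2-SVP in the gas phase, in electronic energy, above the minimum at the reactant end of the path.

B: Do the bonds change together or one after the other?

A: Along the path N5-N1 changes before C4-N5. N5-N1 has made half of its change by 31% of the stretch of the path in which the bonds change, C4-C3 has made half of its change by 43% of that stretch, and C4-N5 has made half of its change by 60% of that stretch.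

B: Past the barrier, what do C4-N5, C4-C3 and N5-N1 look like at a point on the descent?

A: 99% into the stretch of the path in which the bonds change, the electronic energy at B3LYP-D3(BJ)/def2-SVP in the gas phase stands at 5.3 kcal/mol below the minimum at the reactant end of the path; C4-N5 is 1.52 Å long (bond order 0.88), C4-C3 is 2.14 Å long (0.05), N5-N1 is 2.80 Å long (0.01). The path goes on beyond the point at 99% of that stretch: the energy there is still 20.0 kcal/mol above the minimum at the product end of the path. The calculation finds a reaction energy of -25.3 kcal/mol at B3LYP-D3(BJ)/def2-SVP in the gas phase, in electronic energy, between the minima at the two ends of the path.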